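Take the step as drawn: `N#CC[N:5]=[N+:7]=[N-:3].C/[CH:9]=[CH:2]/C1CCC1>>C[C@@H:9]1[N:3]=[N:7][N:5](CC#N)[C@H:2]1C1CCC1`. On the azide, N5 carries a methylene with a cyano group on it, N7 sits in the middle of the chain, and N3 is the bare end. On the alkene, C9 carries a methyl group and C2 carries a cyclobutyl ring, with the two groups trans. The new bonds are N5-C2 and N3-C9, and they close a ring of N3, N7, N5, C2 and C9. C2-C9 drops to a single bond, and so does N5-N7.

The step drawn here, read from left to right, is a 1,3-dipolar cycloaddition of an azide to an alkene.

The forecaster reasoned that the barrier would reflect three costs: bending the azide, pyramidalizing the two alkene carbons and losing the alkene pi bond. The forecaster reasoned that the cyano group would make the azide a somewhat better acceptor. That pull should take a little off the barrier. The forecaster judged the alkene unactivated and expected a sluggish addition. For the energy of the whole step, it reasoned that trading two pi bonds for two new sigma bonds should make the step clearly exothermic. The forecaster thought an internal alkene would give less than a strained or terminal one.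

Now for numbers from the calculation. Here the level is ωB97M-V/def2-TZVP//B3LYP-D3(BJ)/def2-SVP in the gas phase, energies are told in electronic energy and a barrier is measured from the separated molecules, save where something else is named. The saddle point comes out with a 17.7 kcal/mol barrier at ωB97M-V/def2-TZVP//B3LYP-D3(BJ)/def2-SVP in the gas phase, in electronic energy, above the separated molecules. The blind forecast of 24.0 kcal/mol for the barrier in electronic energy above the separated molecules at ωB97M-V/def2-TZVP//B3LYP-D3(BJ)/def2-SVP in the gas phase turned out 6.3 kcal/mol too high.

The same saddle point has a second reading. The step shows a 21.7 kcal/mol barrier at ωB97M-V/def2-TZVP//B3LYP-D3(BJ)/def2-SVP in the gas phase, in electronic energy, above the complex of the two partners. The gap between the two zeros can be read on the geometry's own method too. Counted from the complex of the two partners the barrier in electronic energy at B3LYP-D3(BJ)/def2-SVP in the gas phase is 5.4 kcal/mol higher than counted from the separated molecules. The depth of the complex is no sharp number here: in a double-zeta basis close partners borrow each other's basis functions, and that lowers both the complex and the transition state by a few kcal/mol against the separated molecules.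

Now keep the structures and change the method. Level after level on the same structures (the saddle point and the minima on both sides, from B3LYP-D3(BJ)/def2-SVP), the barrier in electronic energy above the separated molecules in the gas phase reads 10.9 kcal/mol at B3LYP-D3(BJ)/def2-SVP, 9.4 kcal/mol at B3LYP-D3(BJ)/6-31G(d), 14.6 kcal/mol at PBE0-D3(BJ)/def2-TZVP and 17.7 kcal/mol at ωB97M-V/def2-TZVP. Each method can be set against the one that made the geometry. From B3LYP-D3(BJ)/def2-SVP to B3LYP-D3(BJ)/6-31G(d)//B3LYP-D3(BJ)/def2-SVP the barrier, counted from the separated molecules, falls by 1.5 kcal/mol; both barriers are in electronic energy in the gas phase. On the other side, from B3LYP-D3(BJ)/def2-SVP to PBE0-D3(BJ)/def2-TZVP//B3LYP-D3(BJ)/def2-SVP the barrier, counted from the separated molecules, rises by 3.7 kcal/mol; both barriers are in electronic energy in the gas phase.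

Solvent is the last thing to vary, and one solvent is tried with two continuum models. The barrier, counted from the separated molecules, rises by 1.5 kcal/mol on the way from the gas phase into a conductor-like polarizable continuum model of acetonitrile, at B3LYP-D3(BJ)/def2-SVP, in electronic energy. The barrier, counted from the separated molecules, moves by 0.6 kcal/mol on the way from the gas phase into the SMD (solvation model based on density) continuum model of acetonitrile, at B3LYP-D3(BJ)/def2-SVP, in electronic energy: the two values count as about the same. The second solvent gets the same two treatments. The barrier, counted from the separated molecules, moves by 0.9 kcal/mol on the way from the gas phase into a conductor-like polarizable continuum model of toluene, at B3LYP-D3(BJ)/def2-SVP, in electronic energy: the two values count as about the same. The barrier, counted from the separated molecules, moves by 0.0 kcal/mol on the way from the gas phase into the SMD (solvation model based on density) continuum model of toluene, at B3LYP-D3(BJ)/def2-SVP, in electronic energy: the two values count as about the same.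

That leaves the place where the step ends up. The step has a reaction energy of -36.9 kcal/mol at ωB97M-V/def2-TZVP//B3LYP-D3(BJ)/def2-SVP in the gas phase, in electronic energy, between the separate, relaxed molecules of the two sides. The blind forecast of -30.0 kcal/mol for the reaction energy in electronic energy between the separate, relaxed molecules of the two sides at ωB97M-V/def2-TZVP//B3LYP-D3(BJ)/def2-SVP in the gas phase turned out 6.9 kcal/mol too high. The path shows a reaction energy of -30.8 kcal/mol at ωB97M-V/def2-TZVP//B3LYP-D3(BJ)/def2-SVP in the gas phase, in electronic energy, between the minima at the two ends of the path. The geometry's method gives a reaction energy of -26.7 kcal/mol at B3LYP-D3(BJ)/def2-SVP in the gas phase, in electronic energy, between the minima at the two ends of the path.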